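The substituents flanking a biaryl axis are the first thing to read in a structure of this kind. Each shows a rotation about the bond between two aromatic rings, by way of the flat form. In `O=C(O)/C=C/c1ccc(NC(=O)C2(NC(c3cc4[n:2][c:7](-[c:6]5[cH:3]cc[n:1]5[CH3:4])[n:5](C5CCCCC5)c4cc3)=O)CCC2)cc1` (case A), a pyrrole meets a benzimidazole at C6-C7, and the benzene ring of the benzimidazole carries an amide chain that runs through a cyclobutane to a cinnamic acid. Around C6-C7 of case A, N1 bears a methyl group, C3 bears a hydrogen, N5 bears a branched alkyl carbon and N2 is bare. The origin of both energies and geometries is OrbMol v2, which is a neural network potential. Going through the plane brings N1 of case A past N2 and C3 past N5. The twist about C6-C7 of case A is about 40° at the outset, 1° at the top and about 40° at the finish. Where N1 of case A passes N2, the nearest approach is H4···N2 at 2.54 Å.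

In `c1c(CC(=O)N)ccc(c1)Nc1n[n:10][c:14](-[c:8]2[c:12](ccc[cH:11]2)[O:9]C)[c:13](C)c1C` (case B), a benzene ring meets a pyridazine at C8-C14, and the pyridazine also carries an amino link to a second benzene ring, which ends in a primary amide side chain. Of the four atoms beside the axis of case B, C12 bears a methoxy group, C11 bears a hydrogen, C13 bears a methyl group and N10 is bare. At the top C12 of case B faces N10 and C11 faces C13. The twist about C8-C14 of case B moves from about 60° through 3° at the top to about 60°. On the edge where C12 of case B faces N10, the closest contact at the top is O9···N10 at 2.51 Å.

In `c1cc[cH:16][c:15]([c:19]1[Br:21])-[c:17]1[n:20](c(n[n:18]1)[C@]12CC[C@](CC1)(CC2)CCS(CC)(=O)=O)C` (case C), a benzene ring meets a triazole at C15-C17, and the triazole carries a bridged bicyclic hydrocarbon cage with an ethyl sulfone chain at its far bridgehead. Of the four atoms beside the axis of case C, C16 bears a hydrogen, C19 bears a bromine, N18 is bare and N20 bears a methyl group. At the top C19 of case C faces N18 and C16 faces N20. At the top the angle between the two ring planes of case C comes to 0°; it is about 70° at the outset and about 65° at the finish. At the top, where C19 of case C meets N18, Br21···N18 is down to 2.95 Å.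

These molecules differ in more than the groups beside the axis. The chains and cages named above belong to the whole structure in each calculation, and the comparison here stays with the atoms at the axis. How do the barriers rank across the set? The potential was built to copy ωB97M-V in def2-TZVPD. The path in each case starts and ends at a minimum, with the saddle point between them. Barriers start from the first minimum, in gas-phase electronic energy. The computation yields a climb of 4.2 kcal/mol to the saddle point for case A and a climb of 17.3 kcal/mol to the saddle point for case B. It also places a saddle point 11.9 kcal/mol above the start for case C. One starting conformer of each molecule was followed. The end of case A lies at 0.2 kcal/mol against the start, which counts as level. A single saddle point was computed in each molecule, and others may exist. The end of case B lies at 0.1 kcal/mol against the start, which counts as level. The end of case C lies at 0.3 kcal/mol against the start, which counts as level. With the saddle points and end points in hand, the series can be set in order. Ranked by rising barrier: case A, case C, case B.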